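The bonds that have to be made and broken are read off the reaction as drawn: `C1CO[B:2]([CH2:8][CH:1]=[CH2:6])O1.c1coc([CH:3]=[O:5])n1>>c1coc([C@H:3]([CH2:6][CH:1]=[CH2:8])[O:5][B:2]2OCCO2)n1`. C6-C3 and B2-O5 form, and C8-B2 breaks. The step drawn here, read from left to right, is an allylboration of an aldehyde.

What is the boron compound? In `C1CO[B:2]([CH2:8][CH:1]=[CH2:6])O1`, B2 stands in a five-membered ring with two oxygen atoms and two methylene carbons. Its third bond goes to C8, the methylene carbon of an allyl group. C8 is joined to C1, and C1 carries a double bond to the terminal methylene carbon C6.

What does the other molecule bring? `c1coc([CH:3]=[O:5])n1` is an aldehyde. C3 bears one hydrogen and a double bond to O5. C3 is also joined to an oxazole ring, at the ring carbon that stands between the ring oxygen and the ring nitrogen. No bond of that ring changes in this step.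

Which atoms meet? The allyl group attaches to C3 through C6, the end that bears no boron, and O5 attaches to B2. C1-C8 rises to a double bond, C6-C1 drops to a single bond, and O5-C3 drops to a single bond. At the saddle point the reacting atoms C3, O5, B2, C8, C1 and C6 form a ring of six atoms, with the shape of a boat.

What does the product hold? In `[CH2:8]=[CH:1][CH2:6][C@H:3]([O:5][B:2]1OCCO1)c1ncco1`, C3 is a stereocentre bearing hydrogen, O5, C6 and the oxazole ring. B2 bears three oxygen atoms, and C8 is the terminal carbon of the alkene.

Both barriers are electronic energies in the gas phase, counted from the separated molecules, on geometries from B3LYP-D3(BJ)/def2-SVP. This step's barrier is 8.3 kcal/mol at M06-2X/def2-TZVP and 11.0 kcal/mol at ωB97M-V/def2-TZVP: it moves by +2.7 kcal/mol. For that change the class's median is +2.2 kcal/mol over 56 steps computed alike; eight of ten lie between +1.6 kcal/mol and +3.0 kcal/mol; this step lies inside that span. Add the class's median to a barrier at M06-2X/def2-TZVP: in eight of ten or more of these steps the sum lay within 0.8 kcal/mol of the barrier at ωB97M-V/def2-TZVP; on a next step of the class allow for as much. On this step itself 8.3 kcal/mol with the median added gives 10.5 kcal/mol, 0.5 kcal/mol from the 11.0 kcal/mol at ωB97M-V/def2-TZVP: within that allowance.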